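Which bonds have to be made and broken in `CC(C)C(=O)[CH:1]=[CH2:5].C1CC1[C:9](=[O:6])[O:8][OH:7]>>CC(C)C(=O)[C@H:1]1[CH2:5][O:7]1.C1CC1[C:9]([OH:6])=[O:8]`?

The step drawn here, read from left to right, is an epoxidation of an alkene by a peracid (the Prilezhaev reaction).

Three bonds are new on the product side: C5-O7, C1-O7 and H7-O6. Two are gone: O7-H7 and O7-O8. O7 passes from O8 to the two alkene carbons, and H7 passes from O7 to O6.

What are the two molecules on the left? The first, `[CH2:5]=[CH:1]C(=O)C(C)C`, is a ketone whose carbonyl carbon bears an isopropyl group and a vinyl group. In this vinyl group, C1 is the carbon bonded to the carbonyl carbon and carries one hydrogen, and C5 is the methylene end. The second, `[O:6]=[C:9]([O:8][OH:7])C1CC1`, is the peracid. Its C9 bears a cyclopropyl group, a double bond to O6 and a single bond to O8, and O7 carries H7.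

What stands on the right? The first product, `CC(C)C(=O)[C@H:1]1[CH2:5][O:7]1`, is an epoxide with a three-membered ring of two carbons and one oxygen. In it, O7 bridges C1 and C5, C1-C5 drops to a single bond, and C1 carries the carbonyl group and one hydrogen. The second product, `[O:8]=[C:9]([OH:6])C1CC1`, is a carboxylic acid with the cyclopropyl group on C9. There O8-C9 rises to a double bond, C9-O6 drops to a single bond, and O6 carries the former H7.

The comparison is of electronic energies in the gas phase; only the level of the energy changes: the geometries are those of B3LYP-D3(BJ)/def2-SVP; by reaction energy is meant the difference between the separate, relaxed molecules of the two sides. This step's reaction energy reads -46.2 kcal/mol at B3LYP-D3(BJ)/def2-SVP and -48.5 kcal/mol at ωB97M-V/def2-TZVP: a shift of -2.3 kcal/mol. In this class, with 503 steps counted, the same change of level shifts the reaction energy by -2.0 kcal/mol in the median, by -2.8 kcal/mol to -1.4 kcal/mol in eight of ten; this step, one of those counted, lies inside that span. On a further step of the class, take 2.0 kcal/mol off the value at B3LYP-D3(BJ)/def2-SVP, and the result estimates its reaction energy at ωB97M-V/def2-TZVP, with a margin of 0.8 kcal/mol, that span's farthest reach from its median; it is the shift's spread that the margin measures: how near either level comes to the true value is another matter. Applied to this step, the rule turns -46.2 kcal/mol into -48.2 kcal/mol (less 2.0 kcal/mol); the value computed at ωB97M-V/def2-TZVP is -48.5 kcal/mol; the difference, 0.3 kcal/mol, is inside the margin.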